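Student: How high is the barrier when the acetyl group in `[H]/N=C(\N=C(\C)N)C(C)=O` moves over to the neighbouring imine carbon, and what does the saddle point look like?

Tutor: Let us begin where a forecaster began who saw only the drawn structures. The forecaster pictured an acetyl group sliding across a nitrogen bridge in one motion. Here is what anyone can read off the drawing. In the reactant `[H]/N=[C:2](\[N:1]=[C:6](\C)N)[C:8](C)=O` the acetyl carbon C8 sits on C2. C2 is joined through N1 to C6, which carries a methyl group and an amino group. In the product `C[C:8](=O)[C@@:6](C)(N)[N:1]=[C:2]=N` the acetyl carbon is attached to C6, and C2 is drawn with double bonds to two nitrogen atoms. On the way C2-C8 breaks and C8-C6 forms. The reacting atoms C2, N1, C6 and C8 make up a ring of four atoms at the saddle point.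

From that ring the forecaster reasoned toward the barrier. It reasoned that so tight a cyclic arrangement would be costly and that the conjugated chain of the reactant would give up its delocalisation. The forecaster thought that the carbonyl of the migrating group could take up electron density while the new bond grows, and it expected this to temper the cost. The forecaster concluded that the two penalties should still outweigh that help. On the geometry, the forecaster assumed that the step would run against the energy gradient, so it expected a transition state leaning toward the product. It expected the departing bond to be well stretched and the arriving bond to be the tighter of the two.

Now to the computed geometry. In the starting minimum the optimised structure has C2-C8 measuring 1.53 Å at the reactant end of the path. At the saddle point the calculation finds C2-C8 measuring 1.83 Å at the transition state. On this bond, the forecast of 2.15 Å for C2-C8 is 0.32 Å longer than the calculated value. The partner bond appears there as C8-C6 measuring 1.91 Å, and at the end of the journey it settles as C8-C6 measuring 1.56 Å at the product end of the path. The blind forecast of 2.00 Å for C8-C6 at the transition state is 0.09 Å longer than the calculated value and counts as a hit. But the guess that the arriving bond would be the tighter of the two does not hold: at the saddle point it is the longer one. The vibration that carries the molecule over the top has a single imaginary frequency of 1088i cm-1.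

Lengths tell only part of how far a bond has come, and bond orders tell the rest. A word on definitions: the charges are IAO charges and the bond orders are of Wiberg's kind, in the IAO basis, at B3LYP-D3(BJ)/def2-SVP. By that count, C2-C8 has made 53% of its change in bond order at the transition state, and C8-C6 has made 49% of its change in bond order. Averaged over the pair, the two forming and breaking bonds have made 51% of their change in bond order on average. As to where the saddle point lies along the path, the blind forecast that the transition state would be late does not hold: the saddle point is central.

That leaves your question about the height. The convention comes in one sentence: the level is ωB97M-V/def2-TZVP//B3LYP-D3(BJ)/def2-SVP in the gas phase and the energies are given in electronic energy, unless something else is named; a barrier is counted from the minimum at the reactant end of the path. The end points are separated by a reaction energy in electronic energy between the minima at the two ends of the path at ωB97M-V/def2-TZVP//B3LYP-D3(BJ)/def2-SVP in the gas phase that comes to 9.7 kcal/mol. For the climb itself the computation yields a barrier of 90.9 kcal/mol in electronic energy above the minimum at the reactant end of the path at ωB97M-V/def2-TZVP//B3LYP-D3(BJ)/def2-SVP in the gas phase. Set against that number, the blind forecast of 41.0 kcal/mol for the barrier in electronic energy above the minimum at the reactant end of the path at ωB97M-V/def2-TZVP//B3LYP-D3(BJ)/def2-SVP in the gas phase lies 49.9 kcal/mol under the calculated value.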